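Consider the reactant end of the path, before any bond has started to change. The reaction as drawn runs `COC(=O)C[C:1]#[N+:5][S-:2].c1cc([C:8]#[CH:3])co1>>COC(=O)C[c:1]1[n:5][s:2][c:8](-c2ccoc2)[cH:3]1`. As drawn, from left to right, this step is a 1,3-dipolar cycloaddition of a nitrile sulfide to an alkyne.

The nitrile sulfide `COC(=O)C[C:1]#[N+:5][S-:2]` ends in three reacting atoms in a row: C1, N5 and S2. C1 is drawn triply bonded to N5, which carries the formal positive charge. S2 is bonded to N5 alone and carries the formal negative charge. On its other side C1 bears a methylene group, and that methylene group bears the ester group, a methyl ester, with its carbonyl carbon two bonds from C1.

The alkyne `c1cc([C:8]#[CH:3])co1` brings two reacting atoms, C3 and C8, drawn with a triple bond between them. C3 is the terminal carbon and bears one hydrogen. C8 bears the furan ring, attached through a ring carbon that is not bonded to the ring oxygen.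

Two bonds form in this step: C1-C3 and S2-C8. Each joins an atom of the nitrile sulfide to an atom of the alkyne. The pairing is the one drawn: C1, the carbon with the methylene group, meets C3, the carbon with the hydrogen, and S2 meets C8, the carbon with the furan ring. Nothing is drawn as broken outright. C1-N5 appears as a triple bond on the left and as a ring bond on the right, and C3-C8 likewise.

The product `COC(=O)C[c:1]1[cH:3][c:8](-c2ccoc2)[s:2][n:5]1` is an isothiazole. Its new ring has five members. Walking round it from C1, one passes N5, S2, C8 and C3, and the new bond from C3 leads back to C1. In this ring the furan ring sits on C8, next to S2. C3 keeps its hydrogen and stands between C1 and C8. The methylene group and the ester group stay on C1, next to N5.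

How far have C1-C3 and S2-C8 come at the saddle point of this step, and how does that stand beside the reaction energy?

Counted from the complex of the two partners, the energies are electronic, at B3LYP-D3(BJ)/def2-SVP in the gas phase; how far a bond has come is measured by the share made of its change in Wiberg bond order from end to end of the path. The barrier comes to 15.3 kcal/mol, the reaction energy to -74.0 kcal/mol. The saddle point in numbers: C1-C3 2.24 Å (bond order 0.24) and S2-C8 2.96 Å (bond order 0.18). The 205 steps of its class, computed alike, have a median of 18% for how far the two forming bonds have come at the saddle point, and eight of ten lie between 16% and 20%; here it is 17% on the mean: this step lies at the lower edge of that span, within a point of its end. Cut in two at their median reaction energy, -75.4 kcal/mol, these steps part so: the more downhill half has its saddle points at a median of 17%, the other half at 19%: in this class the bonds have come less far at the saddle points of the more downhill steps; this step is of the less downhill half. Over 87 classes computed alike the classes' saddle points lie at a median of 27% in the most downhill third of the classes, by their median reaction energies (-107.9 kcal/mol to -31.5 kcal/mol), of 39% in the middle third and of 51% in the third at the uphill end (-9.5 kcal/mol to +39.7 kcal/mol); this step's class, at -75.4 kcal/mol, stands in the first third; for related steps textbooks know this direction, the more downhill the earlier the saddle point, as the Hammond postulate. A next step of this step's class has 2 points to allow for around the class's median: eight of ten or more of its steps keep within that; less far the more downhill that next step is.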